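`CCOC(=O)[C:6]1=[C:10](c2ccccc2)[O:8][C:2](=[O:3])[C:4]1=[O:5]`

Let us begin with what the drawings give us. We have a five-membered ring made of C2, C4, C6, C10 and O8, drawn as `CCOC(=O)[C:6]1=[C:10](c2ccccc2)[O:8][C:2](=[O:3])[C:4]1=[O:5]`. C2 carries O3, C4 carries O5, C10 carries a phenyl group, and C6 carries an ethoxycarbonyl group. We swap that one group for a propanoyl group, which gives `CCC(=O)C1=C(c2ccccc2)OC(=O)C1=O`, and we touch nothing else.

The whole step goes on the board as `CCOC(=O)[C:6]1=[C:10](c2ccccc2)[O:8][C:2](=[O:3])[C:4]1=[O:5]>>CCOC(=O)[C:6]([C:10](c1ccccc1)=[O:8])=[C:4]=[O:5].[C-:2]#[O+:3]`. O8-C2 breaks, C2-C4 breaks, and C2 leaves with O3 as carbon monoxide. C6-C10 drops to a single bond, O8-C10 rises to a double bond, C4-C6 rises to a double bond, and C2-O3 rises to a triple bond. So the ring opens to a chain. The varied group stands on C6. That atom is in two of the bonds that change order, C6-C10 and C4-C6, and it is bonded to C4, one end of the breaking C2-C4.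

From the structures alone, the forecaster reasoned that C6 would take on the character of the terminal carbon of a ketene as the ring opened. It reasoned that this carbon would carry surplus electron density and pass it into the neighbouring carbonyl. It thought that a ketone would be the better acceptor because the alkoxy oxygen of the ester would feed density back into its own carbonyl. The forecaster expected the propanoyl group to stabilize the opening transition state more than the ethoxycarbonyl group would. It concluded that the propanoyl member would have the lower barrier. The forecaster guessed a figure for the gap between the two barriers as well.

For the energies that come next, the level is ωB97M-V/def2-TZVP//B3LYP-D3(BJ)/def2-SVP in the gas phase and the energies are given in electronic energy, unless something else is named; a barrier is counted from the reactant at its lowest located minimum. The blind forecast that the propanoyl member would have the lower barrier does not hold: the barrier in electronic energy above the reactant at its lowest located minimum at ωB97M-V/def2-TZVP//B3LYP-D3(BJ)/def2-SVP in the gas phase for the propanoyl member, 29.6 kcal/mol, is higher than that for the ethoxycarbonyl member, 28.3 kcal/mol. The blind forecast of 1.5 kcal/mol for the gap by which the propanoyl member would lie below the other, both barriers taken in electronic energy above the reactant at its lowest located minimum at ωB97M-V/def2-TZVP//B3LYP-D3(BJ)/def2-SVP in the gas phase, came out 2.8 kcal/mol too large. Across the pair, the barrier in electronic energy above the reactant at its lowest located minimum at ωB97M-V/def2-TZVP//B3LYP-D3(BJ)/def2-SVP in the gas phase of the propanoyl member lies 1.3 kcal/mol above that of the ethoxycarbonyl member.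

Now we go to the two saddle points, one member at a time. We take C2-C4, on the atom next to C6, and set it beside O8-C2. Bond orders are Wiberg bond orders in the IAO basis, at B3LYP-D3(BJ)/def2-SVP. At the transition state of the ethoxycarbonyl member, C2-C4 is less advanced than O8-C2, and O8-C2 is further along than C2-C4 at the transition state of the propanoyl member. Set side by side, the two members are about the same in the O8-C2 distance, the C2-C4 distance, the share of its change in bond order that O8-C2 has made and the share of its change in bond order that C2-C4 has made, all at the transition state. As for the place on the path, the transition state is late in both members.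

The step ends in `CCOC(=O)C(=C=O)C(=O)c1ccccc1` or `CCC(=O)C(=C=O)C(=O)c1ccccc1`, each beside carbon monoxide. For these two ends of the path, the reaction energy in electronic energy between the separate, relaxed molecules of the two sides at ωB97M-V/def2-TZVP//B3LYP-D3(BJ)/def2-SVP in the gas phase for the propanoyl member, 11.0 kcal/mol, is lower than that for the ethoxycarbonyl member, 12.2 kcal/mol. One more pair goes on the board, at the level of the geometries: the barrier in electronic energy above the reactant at its lowest located minimum at B3LYP-D3(BJ)/def2-SVP in the gas phase for the ethoxycarbonyl member, 31.2 kcal/mol, is lower than that for the propanoyl member, 33.6 kcal/mol.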